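On the left of `CO[B:4](OC)[CH2:1]/[CH:3]=[CH:2]/c1ccccc1Cl>>CO[B:4](OC)[C@H:2](c1ccccc1Cl)[CH:3]=[CH2:1]`, boron B4 carries two methoxy groups and sits on the methylene carbon C1. C1 is joined to C3, and C3 is double-bonded to C2. C2 carries one hydrogen and a benzene ring, and that ring has a chlorine on the carbon next to the point of attachment. The double bond is drawn trans: C1 and the ring lie across it from each other. So the starting material is an allyl boronic ester with its aryl group at the alkene end remote from boron.

Now the right side. Boron, still with both methoxy groups, stands on C2, which also holds the chlorinated ring and one hydrogen. With four different groups on it, C2 is a stereocentre, and one configuration is drawn. C3 and C1 make up a terminal vinyl group, with C1 as a methylene end. Both sides hold the same atoms, so the step is an isomerisation: a linear allyl boron compound becomes a branched one, with boron on a benzylic carbon.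

What has to happen can be read off the drawing. The chain C1, C3, C2 stays intact, the methoxy groups stay on boron and the ring stays on C2. Boron has to travel from one end of the three-carbon unit to the other, and the double bond has to pass across C3 in the opposite direction. Boron has three bonds on each side of the arrow, and no charge is drawn on any atom. How high is the saddle point between these two structures?

No structure was relaxed in a solvent: each number there rests on single points at the gas-phase geometries and is set against the gas phase; energies are electronic, at B3LYP-D3(BJ)/def2-SVP, the barrier counted from the minimum at the reactant end of the path; 0.5 kcal/mol or less counts as about the same. The calculation finds for this step a barrier of 41.6 kcal/mol in the gas phase. The conductor-like model lowers the barrier by 0.6 kcal/mol in acetonitrile and lowers it by 0.3 kcal/mol in toluene: the second counts as about the same as in the gas phase. SMD lowers the barrier by 0.3 kcal/mol in acetonitrile and raises it by 0.3 kcal/mol in toluene: both count as about the same as in the gas phase. The two continuum models part most for toluene: SMD gives a barrier 0.6 kcal/mol higher than the conductor-like model. By charge is meant the IAO charge. The labelled atoms, as drawn, are boron B4 and the carbons C1, C3 and C2: B4-C2 forms, B4-C1 breaks, C1-C3 rises to a double bond and C3-C2 drops to a single bond. At the transition state the labelled atoms bear about as much charge, signs aside, as at the reactant end of the path. Of every 100 steps computed alike whose labelled atoms bear about as much charge, signs aside, at the transition state, acetonitrile in the conductor-like model lowers the barrier in 46, leaves it about the same in 36 and raises it in 18: this step is one of the 46 with the lower barrier; in SMD acetonitrile leaves this step's barrier about the same.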